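In `c1nc[n:1]c2c(CCc3ccccc3)c[nH]c(=O)c21.[CH3:4][Br:3]>>C(Cc1ccccc1)c1c2[n+:1]([CH3:4])cncc2c([nH]c1)=O.[Br-:3]` two bonds change: N1-C4 forms and C4-Br3 breaks. In kind, the step is a displacement of halide from an alkyl halide by the ring nitrogen of a pyridine-type heteroarene.

The substrate has two fused six-membered rings, one holding the carbonyl group and a ring nitrogen that bears hydrogen, the other holding two ring nitrogens. A two-carbon chain links the ring system to a phenyl ring. N1 belongs to the ring with two nitrogens and bears no hydrogen. In the bromomethane, C4 carries Br3 and three hydrogens. In the product, N1 bears the methyl group and a formal positive charge, and Br3 stands alone as bromide.

How high is the barrier of this step? What does the number become when the kind of energy changes, and what when the count begins somewhere else?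

For the first question, numbers mean gas-phase electronic energy, measured from the separate molecules, unless said otherwise. The origin of the energies and coordinates is OrbMol v2, which is a neural network potential. The calculation assigns the saddle point a barrier of 32.1 kcal/mol in electronic energy above the isolated molecules. The path was followed from a single initial conformer.

What becomes of this number in free energy? The low modes are handled after Grimme: each vibration's entropy lies between that of a harmonic oscillator and that of a free rotor, the softer the vibration, the closer to the rotor, while zero-point energy and enthalpy stay harmonic. On the scale of free energy (298 K and 1 atm, low modes after Grimme), the barrier from the separated molecules lies 13.3 kcal/mol above its value in electronic energy. The same saddle point now carries a barrier of 45.4 kcal/mol in free energy above the separated molecules.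

Where else can the count begin? The two reactants can also be taken as one bound pair. The electronic barrier is 5.3 kcal/mol higher from the partners' complex than from the separate molecules. On this count the saddle point carries a barrier of 37.4 kcal/mol in electronic energy above the two partners' complex. Its free-energy counterpart is a barrier of 39.5 kcal/mol in free energy above the complex of the two partners. The potential was trained to match ωB97M-V/def2-TZVPD.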